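Furan, `o1[cH:5][cH:6][cH:8][cH:7]1`, holds its ring oxygen between C5 and C7, and each of these two carbons bears one hydrogen. C6 and C8 are the two inner carbons of the diene, each also with one hydrogen, and the ring carries no substituent. The dienophile is methyl acrylate, `COC(=O)[CH:3]=[CH2:9]`: its double bond C9-C3 has a methylene end at C9 and the methoxycarbonyl group at C3. The reaction as drawn joins the two ends of the diene to the two ends of that double bond: `o1[cH:5][cH:6][cH:8][cH:7]1.COC(=O)[CH:3]=[CH2:9]>>COC(=O)[C@H:3]1[C@@H:7]2O[C@@H:5]([CH:6]=[CH:8]2)[CH2:9]1`. Two bonds form, C5-C9 and C7-C3, and the reacting atoms make up a ring of six atoms at the transition state. In the drawn adduct C6-C8 rises to a double bond, while C5-C6, C8-C7 and C9-C3 each drop to a single bond. The ring oxygen stays bonded to C5 and C7 and becomes a bridge.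

Both paths make these same bonds, and what separates them is a name, endo or exo. On the endo path the methoxycarbonyl group points towards the diene's two inner carbons, and on the exo path it points away from them. The endo path leads to `COC(=O)[C@@H:3]1[CH2:9][C@@H:5]2[CH:6]=[CH:8][C@H:7]1O2` and the exo path to `COC(=O)[C@H:3]1[CH2:9][C@@H:5]2[CH:6]=[CH:8][C@H:7]1O2`, two forms of the adduct that differ in the configuration at C3. Both transition states are s-cis: the carbonyl group on C3 has its oxygen on the same side of its bond to C3 as the double bond C9-C3.

The forecaster reasoned that the carbonyl on the endo path would gain a small stabilisation from its contact with the diene. It reasoned that the ester group would also meet the hydrogens on C6 and C8 on that path, and that this contact would work against the gain. The forecaster judged that the two effects would nearly cancel. The forecaster expected that the two barriers would come out about the same, with a small residual preference for endo.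

Energies are given in electronic energy at ωB97M-V/def2-TZVP//B3LYP-D3(BJ)/def2-SVP in the gas phase and a barrier is counted from the separated molecules, unless something else is named. On the pair of barriers, the blind forecast that the two barriers would come out about the same does not hold: the barrier in electronic energy above the separated molecules at ωB97M-V/def2-TZVP//B3LYP-D3(BJ)/def2-SVP in the gas phase on the exo path, 19.2 kcal/mol, is higher than that on the endo path, 17.8 kcal/mol. The blind forecast of 0.6 kcal/mol for the gap between the two barriers in electronic energy above the separated molecules at ωB97M-V/def2-TZVP//B3LYP-D3(BJ)/def2-SVP in the gas phase came out 0.8 kcal/mol too small.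

What do the two saddle points look like? By bond order is meant the Wiberg bond order in the IAO basis, by charge the IAO charge, at B3LYP-D3(BJ)/def2-SVP. The endo transition state has C5-C9 at 1.93 Å and C7-C3 at 2.34 Å at the endo transition state, and C5-C9 is further along than C7-C3 at the endo transition state. The exo structure shows C5-C9 at 1.96 Å and C7-C3 at 2.31 Å at the exo transition state, and at the exo transition state, C7-C3 is less advanced than C5-C9. As for the position of the saddle point along each path, the transition state is central in both paths. Placing the two optimised structures side by side, the two paths are about the same in the C5-C9 distance, the charge on C5, the charge on C7, the charge on C9 and the charge on C3, all at the transition state.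

The two barriers can now be set against each other directly: the barrier in electronic energy above the separated molecules at ωB97M-V/def2-TZVP//B3LYP-D3(BJ)/def2-SVP in the gas phase of the endo path lies 1.4 kcal/mol below that of the exo path. With both paths followed to their saddle points, the endo path is favoured over the exo path, of the paths computed.

There remain the two adducts at the far end of the paths, the bridged forms that differ at C3. For these, the reaction energy in electronic energy between the separate, relaxed molecules of the two sides at ωB97M-V/def2-TZVP//B3LYP-D3(BJ)/def2-SVP in the gas phase on the exo path, -13.4 kcal/mol, and that on the endo path, -14.0 kcal/mol, are about the same. The final comparison returns to the barriers, now with the method that supplied the geometries: the barrier in electronic energy above the separated molecules at B3LYP-D3(BJ)/def2-SVP in the gas phase on the endo path, 14.1 kcal/mol, is lower than that on the exo path, 15.8 kcal/mol.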